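`C[C:2](O)=[O:9].N[N:5]=[C:4]=O>>C[C:2]1(O)[O:9][C:4](=O)[N:5]1N` is the first reaction, and `[H]/N=C\[N+:8](C)=[C-:10]\[H].C[CH3:1]>>[H]/N=C\[N:8](C)[CH2:10][CH2:1]C` is the second. How do the barrier of the ring closure between acetic acid and an amino-substituted isocyanate and the barrier of the insertion of a charged carbon into a carbon-hydrogen bond of ethane stand to each other in electronic energy, and how in free energy?

Names settle nothing; the atoms do. In the first reaction `C[C:2](O)=[O:9]` is acetic acid. Its carbon C2 bears a methyl group, a hydroxyl group and a double bond to the oxygen O9. The partner `N[N:5]=[C:4]=O` is an isocyanate whose nitrogen N5 bears an amino group. N5 is doubly bonded to the carbon C4, and C4 is doubly bonded to an end oxygen that has no label. Now the changes, one by one. C2-N5 forms and O9-C4 forms. C2-O9 drops to a single bond, and N5-C4 drops to a single bond. I check each claim against the product `C[C:2]1(O)[O:9][C:4](=O)[N:5]1N`. There C2, O9, C4 and N5 stand in turn round a ring of four atoms. C2 keeps its methyl and hydroxyl groups and now has four single bonds. C4 keeps its double bond to the unlabelled oxygen, which stays outside the ring. N5 keeps its amino group. Nothing is cut: every pair of atoms joined at the start is still joined at the end. At the saddle point the four reacting atoms form a ring of four atoms.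

The second reaction gets the same check. `[H]/N=C\[N+:8](C)=[C-:10]\[H]` carries two formal charges side by side: plus on the nitrogen N8, minus on the carbon C10, with a double bond drawn between them. N8 also bears a methyl group and a carbon that is doubly bonded to an imine nitrogen with one hydrogen. C10 bears a single hydrogen and nothing else. The partner `C[CH3:1]` is ethane, with one carbon marked C1 and one of its hydrogens here called H1. C10-H1 forms, C10-C1 forms, C1-H1 breaks. C10-N8 drops to a single bond. In the product `[H]/N=C\[N:8](C)[CH2:10][CH2:1]C` both formal charges are gone. C10 is a methylene carbon between N8 and C1, holding its old hydrogen and the former H1, and the two ethane carbons continue from it, which gives N8 a propyl chain. The methyl group and the imine arm on N8 are untouched. At the saddle point C10, C1 and H1 form a ring of three atoms, and the bond from C10 to N8 lies outside it.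

Next, what the drawings alone say of the pair. Each reaction takes two molecules and ends with one. Each makes two new bonds, and in each a drawn double bond at a reacting atom ends single. There the likeness stops. The ring closure keeps every atom with its old neighbours and ends in a ring. The insertion takes a hydrogen off one carbon, hands it to another, and ends in an open chain. One pair of molecules holds three oxygen atoms, the other holds none. One pair is drawn without formal charges, the other starts with two. The bonds to hydrogen differ in count too: acetic acid has four and the isocyanate two, six in all; the charged molecule has six and ethane six, twelve in all. Read side by side, in the second reaction a hydrogen is among the atoms whose bonds form or break, in the first reaction none is; both start from two molecules and end as one.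

Each barrier is counted from the separated molecules; all stand at ωB97M-V/def2-TZVP on geometries from B3LYP-D3(BJ)/def2-SVP in the gas phase. Temperature 298.15 K; zero-point and thermal terms from a frequency calculation at B3LYP-D3(BJ)/def2-SVP. The first reaction's barrier in kcal/mol: electronic energy 23.1; with zero-point energy 24.3; enthalpy 23.3; free energy (harmonic, 1 atm) 37.0; free energy (low modes after Grimme, 1 M) 35.1. The second reaction's barrier in kcal/mol: electronic energy 23.2; with zero-point energy 22.4; enthalpy 22.1; free energy (harmonic, 1 atm) 31.6; free energy (low modes after Grimme, 1 M) 30.4. Moving the standard state from 1 atm to 1 M lowers both free-energy barriers by 1.9 kcal/mol at 298.15 K (RT ln 24.46): in each reaction two molecules become one saddle point. The low modes' treatment after Grimme moves the first reaction's barrier by 0.0 and the second's by +0.7 kcal/mol in the last step, apart from the standard state.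

Start with what the drawings flag, a hydrogen that changes partners in one case only: zero-point energy shifts the second reaction's barrier by -0.8 and the first reaction's by +1.2 kcal/mol; 2.0 kcal/mol lies between the two steps, and the lower one is the second reaction's. Bonds to hydrogen were counted off the drawings above, and above 2,500 cm-1 the first reaction has six modes in the two separate molecules and six at the saddle point, the second twelve and eleven; in both the first count equals the number of bonds to hydrogen atoms. For the insertion, where C1-H1 breaks, and the ring closure beside it, the modes above 2,500 cm-1 move the first reaction's barrier by 0.0 and the second's by -4.3 kcal/mol: the second reaction's part is the lower by 4.3 kcal/mol; all other modes together move the first's by +1.2 and the second's by +3.5 kcal/mol. The zero-point step is the lower where a hydrogen is among the atoms whose bonds form or break, as in 72 of 100 pairs of this kind. In the second reaction the bond to hydrogen that is being broken has lost its stiff stretch at the saddle point: that motion has become the way over the barrier; half a quantum of a stretch near 3,000 cm-1, some 4 kcal/mol, is no longer there to be paid. Among ring closures of its own sort, the first reaction's zero-point step, +1.2 kcal/mol, lies between the first and the last tenth of the 346 reactions from two molecules with no hydrogen among the atoms whose bonds form or break, whose changing bonds close a ring of four: median +1.3, first and last tenth +0.5 and +2.3 kcal/mol. The insertion into ethane has its own company: among the 275 reactions from two molecules, where a hydrogen goes from carbon to carbon, the zero-point step has a median of -0.4 and its first and last tenth at -1.3 and +0.4 kcal/mol: the second reaction's, -0.8 kcal/mol, lies between these two tenths. Back to the opening question, ring closure against insertion: the two barriers, within 1.0 kcal/mol of each other in electronic energy, lie 4.7 kcal/mol apart in free energy (low modes after Grimme, 1 M), the first reaction's the higher.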